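How high is the barrier of this cycloaddition, and how far does the number differ between the settings in which it is computed?

Take the ring of five reacting atoms at the saddle point of `Br[C:2]#[N+:8][O-:5].CO/[CH:6]=[CH:9]/C=O>>CO[C@H:6]1[C:2](Br)=[N:8][O:5][C@@H:9]1C=O`: it runs C2, N8, O5, C9, C6 and back to C2. Three of those atoms come from `[O-:5][N+:8]#[C:2]Br`, a short chain in which C2 carries the bromine and is triple-bonded to N8, and N8 is bonded to O5. N8 bears the formal plus charge and O5 the formal minus charge. The two ends of that chain are C2 and O5. The other two ring atoms, C6 and C9, come from `CO/[CH:6]=[CH:9]/C=O`, where a double bond joins them. C6 carries the methoxy group and one hydrogen, and C9 carries the formyl group and one hydrogen.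

Now read the product, `CO[C@H:6]1[C:2](Br)=[N:8][O:5][C@@H:9]1C=O`, once round its ring. C6 is bonded to C2, C2 is double-bonded to N8, N8 is bonded to O5, O5 is bonded to C9, and C9 is bonded back to C6. So the end of the chain that bears the bromine has met the carbon with the methoxy group, and the oxygen end has met the carbon with the formyl group. The drawn change is a three-atom unit adding across a two-atom unit, and both new bonds belong to the same step. The formal charges on N8 and O5 are gone in the product. The bromine stays on C2, the methoxy group on C6 and the formyl group on C9. The carbon-oxygen double bond of the formyl group is drawn unchanged on both sides of the arrow. C6 and C9 are drawn as stereocentres in the product. The saddle point between these structures has the formyl group s-cis to the reacting double bond. How high does it stand?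

Each number in a solvent rests on single points at the gas-phase geometries, in electronic energy at B3LYP-D3(BJ)/def2-SVP, and is set against the gas phase; the barrier is counted from the complex of the two partners; up to 0.5 kcal/mol counts as about the same. The calculation gives the step a barrier of 14.1 kcal/mol in the gas phase. Acetonitrile raises the barrier by 0.7 kcal/mol in the conductor-like model and lowers it by 0.2 kcal/mol in SMD: the second counts as about the same as in the gas phase. Toluene raises the barrier by 0.4 kcal/mol in the conductor-like model and raises it by 0.1 kcal/mol in SMD: both count as about the same as in the gas phase. Between the two solvents in the conductor-like model the barrier differs by 0.3 kcal/mol, which counts as about the same. By charge is meant the IAO charge. The labelled atoms are C2, N8 and O5 of the chain and C6 and C9 of the double bond; C2-C6 and O5-C9 form, C2-N8 drops to a double bond, C6-C9 drops to a single bond, and O5-N8 is drawn as a single bond on both sides. The labelled atoms bear 0.38 e less charge, whatever its sign, at the transition state than at the reactant end of the path. Take 100 steps computed alike whose labelled atoms bear over 0.10 e less charge, signs aside, at the transition state: acetonitrile in the conductor-like model lowers the barrier in 31 of them, leaves it about the same in 36 and raises it in 33; this step is among the 33 with the higher barrier; in SMD acetonitrile leaves this step's barrier about the same.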